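To the forecaster, the step was an intramolecular shift of a formyl group over a three-carbon unit. The reactant is `N/C(=C/O)CC=O` and the product `C=C(N)[C@H](O)C=O`; with labels the step reads `N/[C:7](=[CH:1]/O)[CH2:2][CH:9]=O>>N[C:7]([C@H:1](O)[CH:9]=O)=[CH2:2]`. As drawn, C2-C9 breaks and C1-C9 forms. C7-C1 drops to a single bond, and C2-C7 rises to a double bond. The four reacting atoms C1, C7, C2 and C9 make up a ring of four at the saddle point.

The forecaster reasoned that C9 would have to bridge both termini of the three-carbon unit at once. It expected the carbonyl carbon to bind to both termini through an empty orbital of pi type, which should ease the shift. The forecaster pictured the amino group on C7 as pushing electron density into the three-carbon fragment, and it mistakenly thought the hydroxyl group would make C1 a good nucleophilic site; in fact the hydroxyl pushes density to the far alkene carbon, C7, and it is the amino group that makes C1 nucleophilic. The forecaster held that an uncatalysed acyl shift of this kind should all the same demand much energy. The forecaster judged the migrating group to be nearly symmetric between the two termini, and it thought reactant and product were alike in kind. On that ground it expected a central transition state with both partial bonds stretched, and it guessed that the forming bond would be slightly the longer of the two.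

For the geometry, the calculation gives C1-C9 at 1.80 Å and C2-C9 at 1.80 Å at the transition state. For what follows, charges are IAO charges and bond orders are Wiberg bond orders in the IAO basis, at B3LYP-D3(BJ)/def2-SVP on the data set's geometries. At the saddle point the calculation gives a C1-C9 bond order of 0.64 at the transition state and a C2-C9 bond order of 0.65. On how far each has come: C1-C9 has made 66% of its change in bond order, and C2-C9 has made 36% of its change in bond order. The three-carbon frame shows a C2-C7 bond order of 1.16 and a C7-C1 bond order of 1.08. The charges that the calculation gives are a charge of 0.19 e on C9, a charge of -0.37 e on C2 and a charge of 0.01 e on C1.

The remaining question is how high the saddle point stands. Here energies are given in electronic energy at B3LYP-D3/TZVP in the gas phase, unless something else is named, and a barrier is counted from the reactant as the data set optimised it on its own. The energies are the RGD1 data set's own, at B3LYP-D3/TZVP; the set assigned the saddle point to this reaction with a trained classifier and reports no path followed from it at a DFT level; bond orders and charges are ours, at B3LYP-D3(BJ)/def2-SVP on the data set's geometries. The calculation gives a barrier of 42.1 kcal/mol in electronic energy at B3LYP-D3/TZVP in the gas phase (above the reactant as the data set optimised it on its own). Between the two sides it gives a reaction energy of -4.1 kcal/mol in electronic energy at B3LYP-D3/TZVP in the gas phase (between the molecules of the two sides, each as the data set optimised it on its own). For the back reaction it gives a 46.2 kcal/mol reverse barrier in electronic energy at B3LYP-D3/TZVP in the gas phase (above the product as the data set optimised it on its own).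

The verdicts can now be taken item by item. On the position of the saddle point: on average the two forming and breaking bonds stand at 51% of their change in bond order at the transition state, and the blind forecast that the transition state would be central holds: this is a central transition state. On the forming bond: the blind forecast of 2.12 Å for C1-C9 at the transition state came out 0.32 Å too long. On the breaking bond: the forecast of 2.05 Å for C2-C9 came out 0.25 Å too long. On the height of the climb: the blind forecast of 38.0 kcal/mol for the barrier in electronic energy at B3LYP-D3/TZVP in the gas phase (above the reactant as the data set optimised it on its own) came out 4.1 kcal/mol too low.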